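The reaction as drawn carries a methyl ester group on one reacting carbon of the ring and a methylthio group on one reacting carbon of the alkene: `COC(=O)[c:8]1c(=O)o[cH:7][cH:9][cH:1]1.CS[C:6](C)=[CH2:4]>>COC(=O)[C@:8]12C(=O)O[C@H:7]([CH:9]=[CH:1]1)[C@@:6](C)(SC)[CH2:4]2`. As drawn, from left to right, this step is a Diels-Alder reaction of a 2-pyrone with an alkene. The pyrone is a six-membered ring whose atoms run C8, C1, C9, C7, then the ring oxygen and the lactone carbonyl carbon, which closes back onto C8. C8 bears the methyl ester group and is bonded to the lactone carbonyl carbon, and it carries no hydrogen. C1 and C9 each bear one hydrogen. C7 bears one hydrogen and is bonded to the ring oxygen. Drawn with localised double bonds, the ring has C8-C1 and C9-C7 as double bonds, with C1-C9 as the single bond between them, and these four carbons make up the diene. In the alkene, C4 and C6 are joined by the double bond. C4 is a methylene end with two hydrogens. C6 bears a methyl group and the methylthio group, and it carries no hydrogen. Two bonds form: C8-C4 joins the ester-bearing ring carbon to the methylene end, and C7-C6 joins the oxygen-bearing ring carbon to the sulfur-bearing alkene carbon. C1-C9 rises to a double bond. C8-C1 drops to a single bond, C9-C7 drops to a single bond, and C4-C6 drops to a single bond. The product holds a new six-membered carbocycle of C8, C1, C9, C7, C6 and C4, and the lactone unit now spans C8 and C7 as a bridge. C8 and C6 are quaternary carbons, and C4 is a ring methylene. Gas phase, electronic energies, barriers from the separated molecules; the geometries come from B3LYP-D3(BJ)/def2-SVP. The barrier of this step: 22.6 kcal/mol at M06-2X/def2-TZVP; 22.2 kcal/mol at ωB97M-V/def2-TZVP; the move, -0.4 kcal/mol. That move has a median of 0.0 kcal/mol in its class (31 steps computed alike) and runs from -0.4 kcal/mol to +0.5 kcal/mol in eight of ten: this step lies at the lower edge of that span. A small median move, 0.0 kcal/mol: on a next step of this class computed alike allow for 0.5 kcal/mol around the barrier at M06-2X/def2-TZVP with the median added: so near the sum came to the barrier at ωB97M-V/def2-TZVP in eight of ten or more of these steps. For this step too the sum came within the allowance: 22.6 kcal/mol, 0.4 kcal/mol from its barrier at ωB97M-V/def2-TZVP.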